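`COC(=O)C[N:6]=[N+:5]=[N-:2].CC[C:8](C)=[CH2:3]`

Start with what hangs on each reacting atom. In the azide, N6 carries a methylene group, and that methylene is joined to the ester group; N5 is the middle nitrogen, with the formal positive charge, and N2 is the bare end, with the formal negative charge. In the alkene, C8 bears a methyl and an ethyl group, while C3 is a plain methylene end with nothing on it but hydrogens. So the alkene has two carbon groups at one end and none at the other.

The reaction as drawn is `COC(=O)C[N:6]=[N+:5]=[N-:2].CC[C:8](C)=[CH2:3]>>CC[C@:8]1(C)[N:6](CC(=O)OC)[N:5]=[N:2][CH2:3]1`. The step drawn here, read from left to right, is a 1,3-dipolar cycloaddition of an azide to an alkene.

Read off the drawing, two bonds form: N6-C8 and N2-C3. N6 ends up joined to C8 and N2 to C3, so the nitrogen with the ester side chain sits next to the carbon with the methyl and ethyl groups. C8-C3 drops to a single bond. N6-N5 drops to a single bond as well. N5 and N2 are joined by a double bond on both sides of the arrow. The product holds a five-membered ring made of three nitrogens and two carbons. C8 ends up with four different neighbours. Nothing in the ester group itself changes in the drawing, and the ethyl and methyl groups stay as they are.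

A word on terms: by bond order is meant the Wiberg bond order in the IAO basis, by charge the IAO charge. Throughout, energies are given in electronic energy at B3LYP-D3(BJ)/def2-SVP in the gas phase and a barrier is counted from the complex of the two partners, unless something else is named.

Take the two new bonds, N6-C8 and N2-C3. What are their lengths and bond orders at a point on the climb, and what is the energy there? 24% into the stretch of the path in which the bonds change, the electronic energy at B3LYP-D3(BJ)/def2-SVP in the gas phase stands at 16.4 kcal/mol above the complex of the two partners; N6-C8 is 2.37 Å long (bond order 0.13), N2-C3 is 2.35 Å long (0.17).

How high is the barrier? The calculation finds a 19.1 kcal/mol barrier at B3LYP-D3(BJ)/def2-SVP in the gas phase, in electronic energy, above the complex of the two partners. Beside it stands a 23.5 kcal/mol barrier at ωB97M-V/def2-TZVP//B3LYP-D3(BJ)/def2-SVP in the gas phase, in electronic energy, above the complex of the two partners.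

Where does the transition state lie? The transition state lies at 42% of the stretch of the path in which the bonds change. How far have the bond changes come there? Judged by how far the bond changes have come at the transition state, 34% on average (under 40% early, over 60% late), the transition state is early; the per cent of the stretch says where it lies on the way, which is another measure. Along the path the bonds change in one stage.

Past the transition state, what lengths and bond orders do N6-C8 and N2-C3 show, and what is the energy? 74% into the stretch of the path in which the bonds change, the electronic energy at B3LYP-D3(BJ)/def2-SVP in the gas phase stands at 6.5 kcal/mol above the complex of the two partners; N6-C8 is 1.91 Å long (bond order 0.64), N2-C3 is 1.74 Å long (0.81). From the point at 74% of that stretch the energy has 28.9 kcal/mol yet to fall to the minimum at the product end of the path. The calculation gives a -22.4 kcal/mol reaction energy at B3LYP-D3(BJ)/def2-SVP in the gas phase, in electronic energy, between the minima at the two ends of the path.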